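Two bonds have to change in `COC(=O)C[C:3](=[CH2:6])[CH2:8][N+:1](C)(C)[O-:9]>>COC(=O)C[C:3]([CH2:6][O:9][N:1](C)C)=[CH2:8]`: C6-O9 has to be made and C8-N1 has to be broken. As drawn, from left to right, this step is a [2,3]-Meisenheimer rearrangement of an allylic amine oxide. The reactant is a neutral molecule with two formal charges: N1 is positive and carries two methyl groups, and O9 is negative and is bonded to N1 alone. N1 is tied to the carbon skeleton through C8, a methylene carbon on C3. C3 also holds C6, the methylene end of the carbon-carbon double bond, and a third arm, a methylene group that leads to the methyl ester. Read along the reactant, O9, N1, C8, C3 and C6 form an unbroken chain of five atoms, and the new bond joins the two ends of that chain. In the product, O9 is bonded to C6 and to N1, and both formal charges are gone. C3-C8 rises to a double bond with C8 as its methylene end, and C6-C3 drops to a single bond, leaving C6 as a methylene carbon between C3 and O9. Every structure stays as optimised in the gas phase; a solvent model changes the energy alone; a barrier is counted from the reactant at its lowest located minimum; every barrier here is an electronic energy at B3LYP-D3(BJ)/def2-SVP. This step's barrier stands at 13.1 kcal/mol in the gas phase and at 15.9 kcal/mol in a conductor-like polarizable continuum model of toluene, and the shift is +2.8 kcal/mol. Among the steps counted for the class, 91 in all, this change of medium moves the barrier by +2.4 kcal/mol in the median; +1.1 kcal/mol to +3.1 kcal/mol covers eight of ten steps; this step, itself counted, lies within that span. When a further step of the class is taken up, the estimate of the barrier in the conductor-like model of toluene is the value in the gas phase plus 2.4 kcal/mol; the margin on that is 1.3 kcal/mol, the span's greatest distance from the median; the margin is as wide as the shift scatters in the class and says nothing of a model's accuracy; at 1.3 kcal/mol the margin is over half of the median's 2.4 kcal/mol: the rule says which way the barrier shifts rather than how far. With this step's own numbers the rule reads 13.1 kcal/mol plus 2.4 kcal/mol, or 15.5 kcal/mol, while the conductor-like model of toluene gives 15.9 kcal/mol, a distance of 0.4 kcal/mol, inside the margin; had nothing been added, 2.8 kcal/mol would lie between the two. This step's gas-phase barrier is better taken from ωB97M-V/def2-TZVP, which on the same geometries gives 24.8 kcal/mol.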